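`N#CC[CH:4]=[CH2:3].Clc1ccc([C:9](=[O:10])[O:8][OH:7])cc1`

What happens to the barrier of this oxygen transfer when the group on C9 changes from 4-chlorophenyl to cyclopentyl?

Let us start with the drawing: `N#CC[CH:4]=[CH2:3].Clc1ccc([C:9](=[O:10])[O:8][OH:7])cc1>>N#CC[C@H:4]1[CH2:3][O:7]1.Clc1ccc([C:9]([OH:10])=[O:8])cc1`. On the alkene, C3 is a methylene end, and C4 carries a methylene group that bears the cyano group. On the other molecule, C9 holds the 4-chlorophenyl ring, the carbonyl oxygen O10 and O8. O8 is joined to O7, and O7 carries H7. The second member is the same reaction with this molecule in that place: `[O:10]=[C:9]([O:8][OH:7])C1CCCC1`. Now follow the atoms. C3-O7 and C4-O7 form and close the epoxide ring, while C3-C4 drops to a single bond. O7-O8 breaks, O7-H7 breaks and H7-O10 forms. C9-O10 drops to a single bond and O8-C9 rises to a double bond, giving the carboxylic acid. The changed group sits on C9, and C9 is an atom that neither gains nor loses a bond as drawn. C9 is bonded to O8 and O10, though, and both of those take part.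

From these structures, what might one foresee? The forecaster reasoned that the whole difference would lie in the oxygen donor. It reasoned that the ring and its para chlorine would draw electron density out of the carboxyl unit. It expected this to make the carboxylate a better leaving group and O7 a stronger electrophile. The forecaster thought the cyclopentyl group would donate electron density to the carbonyl. The forecaster expected the 4-chlorophenyl member to have the lower barrier, and it guessed a size for the gap.

Now the energies. The setting, unless another is named: electronic energy, ωB97M-V/def2-TZVP//B3LYP-D3(BJ)/def2-SVP, the gas phase, with a barrier measured from the separated molecules. The blind forecast that the 4-chlorophenyl member would have the lower barrier holds: the barrier in electronic energy above the separated molecules at ωB97M-V/def2-TZVP//B3LYP-D3(BJ)/def2-SVP in the gas phase for the 4-chlorophenyl member, 26.0 kcal/mol, is lower than that for the cyclopentyl member, 28.0 kcal/mol. On the size of the gap, the blind forecast of 2.5 kcal/mol for the gap by which the 4-chlorophenyl member would lie below the other, both barriers taken in electronic energy above the separated molecules at ωB97M-V/def2-TZVP//B3LYP-D3(BJ)/def2-SVP in the gas phase, came out 0.5 kcal/mol too large, which counts as a hit. The barrier in electronic energy above the separated molecules at ωB97M-V/def2-TZVP//B3LYP-D3(BJ)/def2-SVP in the gas phase of the cyclopentyl member lies 2.0 kcal/mol above that of the 4-chlorophenyl member.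

Next, the transition states. The bond orders are of Wiberg's kind, in the IAO basis, at B3LYP-D3(BJ)/def2-SVP. The bonds to look at next are O7-O8 and H7-O10, at the atoms beside C9, and the other three come with them. The optimised structure of the 4-chlorophenyl member has 2.11 Å for C3-O7 and 1.99 Å for C4-O7 and 1.56 Å for H7-O10 and 1.02 Å for O7-H7 and 1.84 Å for O7-O8 at the transition state of the 4-chlorophenyl member. The cyclopentyl member has 2.13 Å for C3-O7 and 1.94 Å for C4-O7 and 1.55 Å for H7-O10 and 1.02 Å for O7-H7 and 1.86 Å for O7-O8 at the transition state of the cyclopentyl member. The two members are about the same in the C3-O7 distance, the H7-O10 distance, the O7-H7 distance, the O7-O8 distance, the mean share of their change in bond order that the several forming and breaking bonds have made and the synchronicity, all at the transition state. The bond outside that list is C4-O7: C4-O7 at the transition state of the cyclopentyl member, 1.94 Å, is shorter than that bond at the transition state of the 4-chlorophenyl member, 1.99 Å.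

Within each member, take O7-O8 against the incoming proton bond: at the transition state of the 4-chlorophenyl member, O7-O8 is further along than H7-O10, and at the transition state of the cyclopentyl member, O7-O8 is further along than H7-O10. For the carbon side, at the transition state of the 4-chlorophenyl member, C4-O7 is further along than H7-O10, and C4-O7 is further along than H7-O10 at the transition state of the cyclopentyl member. As for the place on the path, the transition state is early in both members.

The step ends at the two products: the reaction energy in electronic energy between the separate, relaxed molecules of the two sides at ωB97M-V/def2-TZVP//B3LYP-D3(BJ)/def2-SVP in the gas phase for the 4-chlorophenyl member, -49.9 kcal/mol, is lower than that for the cyclopentyl member, -48.5 kcal/mol. One further pair of barriers remains: the barrier in electronic energy above the separated molecules at B3LYP-D3(BJ)/def2-SVP in the gas phase for the 4-chlorophenyl member, 14.9 kcal/mol, and that for the cyclopentyl member, 15.8 kcal/mol, are about the same.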